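`C[Si:9](C)(C)[N:6](c1ccc(C#N)cc1)[CH:7]=[O:2]`

How far along its path does the saddle point of this step lie, and does this step go with the others of its class?

Let us start with the bonds that have to be made and broken: Si9-O2 forms and Si9-N6 breaks. Written out, the reaction is `C[Si:9](C)(C)[N:6](c1ccc(C#N)cc1)[CH:7]=[O:2]>>C[Si:9](C)(C)[O:2]/[CH:7]=[N:6]/c1ccc(C#N)cc1`.

As drawn, from left to right, this step is a 1,3-shift of a silyl group from nitrogen to oxygen.

Now let us go through the reactant slowly, atom by atom. It is a formamide whose nitrogen, N6, has three neighbours: the silicon Si9, the carbonyl carbon C7 and a benzene ring. That ring carries a cyano group para to N6. Si9 carries three methyl groups, and with N6 that gives it four neighbours. C7 carries one hydrogen and is double-bonded to O2, which has no other neighbour. Neither structure bears a formal charge.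

Follow the chain N6, C7, O2 along its three atoms. Si9 sits on one end of that chain in the reactant and on the other end in the product, so the four atoms to watch are Si9, N6, C7 and O2. Two further bonds change in the same step. N6-C7 rises to a double bond. C7-O2 drops to a single bond.

Read the product the same way. O2 now has two neighbours, Si9 and C7, with a single bond to each. C7 still carries its hydrogen and is double-bonded to N6. N6 has two neighbours, C7 and the benzene ring, and that ring still carries its cyano group para to N6. Si9 still carries its three methyl groups, and with O2 it again has four neighbours. The methyl groups, the benzene ring and the cyano group are the same on both sides as drawn. C7 bears no carbon group at either end of the reaction, just the hydrogen, and the benzene ring stays on N6 throughout.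

Counted from the minimum at the reactant end of the path, the energies are electronic, at B3LYP-D3(BJ)/def2-SVP in the gas phase; how far a bond has come is measured by the share made of its change in Wiberg bond order from end to end of the path.

19.6 kcal/mol is the barrier, +0.9 kcal/mol the reaction energy.

The saddle point has Si9-O2 at 2.06 Å (bond order 0.36) and Si9-N6 at 2.09 Å (bond order 0.43).

47%: so far, on the mean, the two forming and breaking bonds have come at the saddle point; over 46 steps of the class, computed alike, the median is 51%, and the middle eight tenths run from 48% to 55%: this step lies at the lower edge of that span, within a point of its end.

These steps split at their median reaction energy, +9.2 kcal/mol: the less uphill half has its saddle points at a median of 49%, the other half at 53%: in this class the bonds have come less far at the saddle points of the less uphill steps; this step is of the less uphill half.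

Three classes computed alike, in the order of their median reaction energies, each with that median and with the median of how far the bonds have come at its saddle points: a retro-Diels-Alder loss of dinitrogen from a 3,6-dihydropyridazine to a diene, 274 steps: -31.5 kcal/mol, 38%; a cycloreversion of a primary ozonide to a carbonyl oxide and a carbonyl compound, 32 steps: -10.1 kcal/mol, 54%; this step's class, 46 steps: +9.2 kcal/mol, 51%.

On a next step of this step's class allow for 4 points to either side of the class's median: eight of ten or more of its steps lie within that; less far the less uphill that next step is.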